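Let us put the reactant on the board, `C[O:3][CH:4](C)[NH:8][NH:7]C`, and read what sits where. C4 carries a methyl group, the methoxy oxygen O3 and the nitrogen N8. N8 has one hydrogen of its own and is joined to N7, which bears a methyl group and the hydrogen H7. On the product side we have `C/[N:7]=[NH+:8]/[CH-:4]C` and methanol, `C[OH:3]`. The drawn structures tell us the bookkeeping: C4-O3 breaks, N7-H7 breaks, and O3-H7 forms. The hydrogen that leaves with the methoxy group comes from the nitrogen one position further out, N7. The reacting atoms H7, N7, N8, C4 and O3 make a ring of five atoms at the transition state. The fragment that remains is drawn with a formal negative charge on C4 and a formal positive charge on N8.

What would one say from the structures alone? The forecaster reasoned that the lone pair on N8 would assist the departure of the methoxy group, so that the carbon-oxygen cleavage could open the motion. It reasoned that the hydrogen on N7 should stay put until the oxygen had built up negative charge and N8 had built up positive charge. The forecaster therefore expected a single transition state with a staged motion, the cleavage at carbon in one phase and the proton hop in a second. The forecaster thought that a charge-separated product with nothing around it should cost much energy, and that the transition state should lie toward the product end. The forecaster also judged that the methoxy group would be a reluctant leaving group here, so it expected a high barrier.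

Now we walk the path. Two conventions before any number: energies are given in electronic energy at B3LYP-D3(BJ)/def2-SVP in the gas phase, unless something else is named, and a barrier is counted from the minimum at the reactant end of the path; and by bond order is meant the Wiberg bond order in the IAO basis, by charge the IAO charge.

We begin at the reactant end and look at the three bonds of the five-membered ring, in particular at the gap between O3 and H7. The calculation gives that at 2% of the stretch of the path in which the bonds change the electronic energy at B3LYP-D3(BJ)/def2-SVP in the gas phase is 11.1 kcal/mol above the minimum at the reactant end of the path, with O3-H7 at 1.94 Å (bond order 0.04), C4-O3 at 1.52 Å (0.86), N7-H7 at 1.03 Å (0.88).

From here we keep an eye on two things as we move on: the distance between C4 and O3, and the position of H7 between its two partners. Where is the top? In the calculation the transition state lies at 79% of the stretch of the path in which the bonds change. At that place we look at the same three bonds again, and the calculation gives that at 79% of the stretch of the path in which the bonds change the electronic energy at B3LYP-D3(BJ)/def2-SVP in the gas phase is 43.0 kcal/mol above the minimum at the reactant end of the path, with O3-H7 at 1.41 Å (bond order 0.30), C4-O3 at 2.39 Å (0.20), N7-H7 at 1.16 Å (0.61).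

How do the three bond changes stand relative to each other on the way? According to the calculation, along the path C4-O3 changes before O3-H7, and along the path O3-H7 and N7-H7 change together. On the sequence: the blind forecast that C4-O3 would change before N7-H7 along the path holds: along the path N7-H7 lags behind C4-O3. On the shape of the passage: the forecast that the path would run in two stages does not hold: along the path the bonds change in one stage. On the position of the top: the forecast that the transition state would be late does not hold: judged by how far the bond changes have come, the transition state is central.

That leaves the height. For the path we have just walked the calculation gives a 43.0 kcal/mol barrier in electronic energy above the minimum at the reactant end of the path at B3LYP-D3(BJ)/def2-SVP in the gas phase. On the same geometries the calculation also gives a 48.5 kcal/mol barrier in electronic energy above the minimum at the reactant end of the path at ωB97M-V/def2-TZVP//B3LYP-D3(BJ)/def2-SVP in the gas phase. On the height: the blind forecast of 44.0 kcal/mol for the barrier in electronic energy above the minimum at the reactant end of the path at B3LYP-D3(BJ)/def2-SVP in the gas phase came out 1.0 kcal/mol too high, which counts as a hit.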